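`COc1ccccc1C[S:5]C.N#C[CH2:7][Br:4]`

I start at the reacting atoms. S5 in `COc1ccccc1C[S:5]C` carries a methyl group and a methylene group. That methylene group links S5 to a six-membered benzene ring. The neighbouring ring carbon bears a methoxy group. C7 in `N#C[CH2:7][Br:4]` carries Br4, a cyano group and two hydrogens. I write the whole step down: `COc1ccccc1C[S:5]C.N#C[CH2:7][Br:4]>>COc1ccccc1C[S@@+:5](C)[CH2:7]C#N.[Br-:4]`. Two bonds change. S5-C7 forms. C7-Br4 breaks. S5 ends with three carbon neighbours and a positive charge. Br4 leaves as the bromide anion. Two neutral molecules have become a cation and an anion. The ring, the methoxy group and the cyano group stay as drawn on both sides. The step drawn here, read from left to right, is a bimolecular alkylation of a sulfide by an alkyl halide to a sulfonium salt.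

Before any number, I follow a forecaster who saw only these structures. The forecaster reasoned that a primary carbon was open to backside approach. The forecaster argued that the cyano group would stabilise partial negative charge on that carbon in the transition state. That should lower the barrier against a simple alkyl bromide. Bromide should also be a good leaving group. A polar medium should stabilise the polar transition state as well. Then the other end of the step. The forecaster reasoned that the reaction energy would depend heavily on solvation. The forecaster assumed that a polar continuum would stabilise the new charges well. The forecaster judged that the new sulfur-carbon bond and a well-solvated bromide would offset the lost carbon-bromine bond and the cost of charge separation. The products should end below the reactants.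

Now I need numbers. Unless something else is named, an energy here is an electronic energy at ωB97M-V/def2-TZVP on geometries from B3LYP-D3(BJ)/ma-def2-SVP (with p functions on hydrogen) in a conductor-like polarizable continuum model of acetonitrile, and a barrier is counted from the separated molecules; the geometries were optimised in that medium too.

How high is the climb to the saddle point? The calculation arrives at a barrier of 16.6 kcal/mol in electronic energy above the separated molecules at ωB97M-V/def2-TZVP//B3LYP-D3(BJ)/ma-def2-SVP (with p functions on hydrogen) in a conductor-like polarizable continuum model of acetonitrile. The blind forecast of 18.0 kcal/mol for the barrier in electronic energy above the separated molecules at ωB97M-V/def2-TZVP//B3LYP-D3(BJ)/ma-def2-SVP (with p functions on hydrogen) in a conductor-like polarizable continuum model of acetonitrile lies 1.4 kcal/mol over the calculated value and counts as a hit.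

Where does the count start? I have used one zero so far. The two partners also form a complex, and that minimum is a second zero. The same saddle point carries a barrier of 22.4 kcal/mol in electronic energy above the complex of the two partners at ωB97M-V/def2-TZVP//B3LYP-D3(BJ)/ma-def2-SVP (with p functions on hydrogen) in a conductor-like polarizable continuum model of acetonitrile. Now I take the gap between the two zeros at the level of the geometries. Counted from the complex of the two partners the barrier in electronic energy at B3LYP-D3(BJ)/ma-def2-SVP (with p functions on hydrogen) in a conductor-like polarizable continuum model of acetonitrile is 7.2 kcal/mol higher than counted from the separated molecules. Keep basis-set superposition in mind: with a double-zeta basis, partners that sit close use each other's basis functions, so the complex and the saddle point both come out a few kcal/mol too low relative to the separated molecules.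

I have settled the zero. Next I change the method and nothing else. On the geometries optimised at B3LYP-D3(BJ)/ma-def2-SVP (with p functions on hydrogen), the saddle point's and those of the minima on both sides, the barrier in electronic energy above the separated molecules in a conductor-like polarizable continuum model of acetonitrile comes to 6.7 kcal/mol at B3LYP-D3(BJ)/ma-def2-SVP (with p functions on hydrogen), 7.2 kcal/mol at B3LYP-D3(BJ)/def2-TZVP, 11.0 kcal/mol at PBE0-D3(BJ)/def2-TZVP and 16.6 kcal/mol at ωB97M-V/def2-TZVP.

Where does the step lead? I go to the end of the path.

The step has a reaction energy of -3.8 kcal/mol in electronic energy between the minima at the two ends of the path at ωB97M-V/def2-TZVP//B3LYP-D3(BJ)/ma-def2-SVP (with p functions on hydrogen) in a conductor-like polarizable continuum model of acetonitrile. The geometry's level gives a reaction energy of -4.4 kcal/mol in electronic energy between the minima at the two ends of the path at B3LYP-D3(BJ)/ma-def2-SVP (with p functions on hydrogen) in a conductor-like polarizable continuum model of acetonitrile. The calculation also holds a reaction energy of -4.3 kcal/mol in electronic energy between the separate, relaxed molecules of the two sides at ωB97M-V/def2-TZVP//B3LYP-D3(BJ)/ma-def2-SVP (with p functions on hydrogen) in a conductor-like polarizable continuum model of acetonitrile. The blind forecast of -5.0 kcal/mol for the reaction energy in electronic energy between the separate, relaxed molecules of the two sides at ωB97M-V/def2-TZVP//B3LYP-D3(BJ)/ma-def2-SVP (with p functions on hydrogen) in a conductor-like polarizable continuum model of acetonitrile lies 0.7 kcal/mol under the calculated value and counts as a hit.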